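`C[c:7]1[cH:3]o[c:1](O)[c:5]1N`

A hydroxy group sits on C1, which is also bonded to the ring oxygen, and an amino group sits on its ring neighbour C5. C7 bears a methyl group. C3, bonded to the ring oxygen on its other side, bears one hydrogen. These atoms make up the five-membered ring of a substituted furan, `C[c:7]1[cH:3]o[c:1](O)[c:5]1N`, and the step takes this molecule to `C[C:7]1=[C:5](N)[C@@:1]2(O)O[C@H:3]21`. A class means here the same pattern of bonds that form, break or change their order, between the same elements; its members are steps of two public data sets, computed anew.

Which atoms does the new bond join? C1 and C3 stand on either side of the ring oxygen and share no bond in the reactant. C1-C3 forms across the ring, between the carbon that bears the hydroxy group and the carbon that bears the hydrogen.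

Does any bond break as drawn? None does. The ring oxygen stays bonded to both C1 and C3, and the step is a reorganisation within one molecule, with no atom gained or lost.

What becomes of the two double bonds of the ring? In the alternating drawing of the furan they are C1-C5 and C7-C3. C1-C5 drops to a single bond. C7-C3 drops to a single bond as well. C5-C7, drawn single in the furan, rises to a double bond.

What is new in the product? Two rings share the new carbon-carbon bond: a three-membered ring of C1, the oxygen and C3, and a four-membered ring of C1, C5, C7 and C3. C1 now bears the hydroxy group, the oxygen and two ring carbons. C3 bears its hydrogen, the oxygen and two ring carbons. The amino group on C5 and the methyl group on C7 stand at the two ends of the double bond.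

On geometries from B3LYP-D3(BJ)/def2-SVP throughout: electronic energies in the gas phase, with barriers from the minimum at the reactant end of the path. -2.6 kcal/mol: by so much this step's barrier moves from M06-2X/def2-TZVP, 88.5 kcal/mol, to ωB97M-V/def2-TZVP, 85.9 kcal/mol. Over 59 steps of the class, computed alike, that change has a median of -1.2 kcal/mol; its middle eight tenths run from -2.1 kcal/mol to -0.6 kcal/mol: this step lies under the lower end of that span. What to allow for on a next step of this class computed alike: 0.9 kcal/mol around the barrier at M06-2X/def2-TZVP with the class's median added, as in eight of ten or more of these steps. On this step itself 88.5 kcal/mol with the median added gives 87.3 kcal/mol, 1.4 kcal/mol from the 85.9 kcal/mol at ωB97M-V/def2-TZVP: outside that allowance; with nothing added the two barriers lie 2.6 kcal/mol apart; this step is itself among the 59 steps counted.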